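`Br[c:6]1[cH:9][cH:5]o[cH:2]1.O=C1C=C(Br)C(=O)[CH:3]=[CH:7]1`

The ring in which the bonds change holds six atoms: C5, C9, C6 and C2 of the diene, and C3 and C7 of the dienophile, in the reaction `Br[c:6]1[cH:9][cH:5]o[cH:2]1.O=C1C=C(Br)C(=O)[CH:3]=[CH:7]1>>O=C1C=C(Br)C(=O)[C@H:3]2[C@@H:5]3O[C@@H:2]([C:6](Br)=[CH:9]3)[C@@H:7]12`. The step drawn here, read from left to right, is a Diels-Alder reaction. The new bonds are C5-C3 and C2-C7, the two links that join the partners. C9-C6 rises to a double bond, while C5-C9, C6-C2 and C3-C7 each drop to a single bond. A bromine atom stays on C6, and the second bromine atom stays on a carbon of the dienophile's ring that lies outside the six reacting atoms. The transition state is endo.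

How high is the barrier of this step? What becomes of that number when the kind of energy changes, and what becomes of it when the count starts from another point? Energies are given in electronic energy at ωB97M-V/def2-TZVP//B3LYP-D3(BJ)/def2-SVP in the gas phase and a barrier is counted from the separated molecules, unless something else is named. On that footing the calculation gives a 12.6 kcal/mol barrier at ωB97M-V/def2-TZVP//B3LYP-D3(BJ)/def2-SVP in the gas phase, in electronic energy, above the separated molecules.

The same saddle point carries other numbers once the kind of energy changes. Zero-point energy comes in with a 13.6 kcal/mol barrier at ωB97M-V/def2-TZVP//B3LYP-D3(BJ)/def2-SVP in the gas phase, in electronic energy with zero-point energy, above the separated molecules. Passing to enthalpy, the step shows a 13.1 kcal/mol barrier at ωB97M-V/def2-TZVP//B3LYP-D3(BJ)/def2-SVP in the gas phase, in enthalpy, above the separated molecules. The free energy of activation is the free energy of the transition state minus the free energy of the starting point. The harmonic treatment yields a 27.3 kcal/mol barrier at ωB97M-V/def2-TZVP//B3LYP-D3(BJ)/def2-SVP in the gas phase, in free energy (harmonic, 1 atm), above the separated molecules. Treating the low modes in their own way yields a 28.2 kcal/mol barrier at ωB97M-V/def2-TZVP//B3LYP-D3(BJ)/def2-SVP in the gas phase, in free energy (low modes after Grimme, 1 atm), above the separated molecules. A change of standard state then leads to a 25.4 kcal/mol barrier at ωB97M-V/def2-TZVP//B3LYP-D3(BJ)/def2-SVP in the gas phase, in free energy (harmonic, 1 M), above the separated molecules and, with the low modes treated as before, to a 26.3 kcal/mol barrier at ωB97M-V/def2-TZVP//B3LYP-D3(BJ)/def2-SVP in the gas phase, in free energy (low modes after Grimme, 1 M), above the separated molecules.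

All of these numbers start from the separated molecules. The two partners also form a complex, a minimum at the reactant end of the path, and the count can start there. From that complex the calculation has a 20.7 kcal/mol barrier at ωB97M-V/def2-TZVP//B3LYP-D3(BJ)/def2-SVP in the gas phase, in electronic energy, above the complex of the two partners. The free-energy count from the same point has a 23.3 kcal/mol barrier at ωB97M-V/def2-TZVP//B3LYP-D3(BJ)/def2-SVP in the gas phase, in free energy (harmonic, 1 M), above the complex of the two partners. How far apart do the two zeros lie? Counted from the complex of the two partners the barrier in electronic energy at B3LYP-D3(BJ)/def2-SVP in the gas phase is 10.7 kcal/mol higher than counted from the separated molecules. The depth of the complex is no sharp number here: in a double-zeta basis close partners borrow each other's basis functions, and that lowers both the complex and the transition state by a few kcal/mol against the separated molecules.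

Where does the step lead? It ends at `O=C1C(Br)=CC(=O)[C@H:7]2[C@@H:3]1[C@H:5]1[CH:9]=[C:6](Br)[C@@H:2]2O1`, where the oxygen atom bridges C5 and C2. The step has a -6.5 kcal/mol reaction energy at ωB97M-V/def2-TZVP//B3LYP-D3(BJ)/def2-SVP in the gas phase, in electronic energy, between the minima at the two ends of the path. The path shows a 0.6 kcal/mol reaction energy at B3LYP-D3(BJ)/def2-SVP in the gas phase, in electronic energy, between the minima at the two ends of the path.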